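In `C[N+:6](C)([O-:1])[CH2:9][C:5]#[C:3]c1cccc(F)c1>>C[N:6](C)[O:1][C:3](c1cccc(F)c1)=[C:5]=[CH2:9]`, the nitrogen N6 bears two methyl groups, the oxygen O1 and the methylene carbon C9; N6 carries the positive formal charge and O1 the negative one. C9 is bonded to the alkyne carbon C5, and the other alkyne carbon, C3, bears a phenyl ring with a fluorine meta to the alkyne. As drawn, from left to right, this step is a [2,3] shift of propargylamine N-oxides to O-allenyl hydroxylamines.

Which bonds break and form as drawn? C9-N6 breaks, which parts the methylene carbon from the nitrogen. C3-O1 forms, which joins the oxygen to the carbon at the other end of the three-carbon chain.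

What happens to the chain between those two bonds? C5-C9 rises to a double bond. The C3-C5 triple bond is drawn as a double bond on the product side.

What is new in the product `[CH2:9]=[C:5]=[C:3]([O:1][N:6](C)C)c1cccc(F)c1`? C3, C5 and C9 make up an allenyl unit, with C3 bearing the aryl ring and O1, and C9 ending as a methylene. O1 bridges C3 and N6, and neither O1 nor N6 has a formal charge.

Barriers from the reactant at its lowest located minimum, in electronic energy, in the gas phase, on geometries optimised at B3LYP-D3(BJ)/def2-SVP. This step's barrier reads 13.6 kcal/mol at B3LYP/def2-SVP and 12.3 kcal/mol at B3LYP-D3(BJ)/def2-SVP, a move by -1.3 kcal/mol. In its class 36 steps are computed alike, median move 0.0 kcal/mol; between -1.3 kcal/mol and +0.3 kcal/mol fall eight of ten moves: this step lies at the lower edge of that span. Little comes from the class's median move, 0.0 kcal/mol, so look to the allowance; what carries over to a next step computed alike is the barrier at B3LYP/def2-SVP plus the class's median, with an allowance of 1.3 kcal/mol, as an estimate of the barrier at B3LYP-D3(BJ)/def2-SVP: among the steps counted the allowance covered eight of ten or more. If nothing is added, this step's barrier at B3LYP/def2-SVP is 1.3 kcal/mol off the one at B3LYP-D3(BJ)/def2-SVP; the sum with the median, 13.6 kcal/mol, is 1.3 kcal/mol off, within the allowance. This step belongs to the 36 steps counted. With the geometries unchanged, a better level, ωB97M-V/def2-TZVP, gives this step a barrier of 21.8 kcal/mol.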